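Let us start with what you can read off the drawing of `C[CH:6](/[N:8]=[N:1]/N)[CH:2]=O`. C6 is a carbon that bears a methyl group, a hydrogen, the formyl carbon C2 and the nitrogen N8. N8 is doubly bonded to N1, and N1 carries a terminal amino group. C2 is doubly bonded to oxygen. Now look at the product, `C[CH-:6]/[N+:8]([N:1]=[NH2+])=[CH:2]/[O-]`. There the formyl carbon sits on nitrogen. What has to happen? C2-N8 forms and C6-C2 breaks, so C2 moves from one neighbour to the next, and the reacting atoms C6, C2 and N8 make a ring of three atoms on the way. As drawn, the product has a negative charge on C6, a positive one on N8, a negative oxygen and a positive terminal nitrogen.

What would you expect from the structures alone? A forecaster who saw no numbers reasoned that the lone pair on N8 would lean onto the carbonyl carbon while the old carbon-carbon bond was still largely intact. It reasoned that only then would the old bond lengthen and let go. The forecaster therefore expected a path in two stages through a single transition state. The forecaster judged that the charge-separated product should lie high above the neutral reactant, so that the transition state should be late. It reasoned that the barrier would have to carry the cost of separating the charges and of the bridged arrangement, and it guessed a high value.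

Now we walk along the path. Two conventions come before anything else. On the energies, barriers are counted from the minimum at the reactant end of the path; unless something else is named they are given in electronic energy, in the gas phase, at B3LYP-D3(BJ)/def2-SVP. On the bonds, by bond order is meant the Wiberg bond order in the IAO basis, by charge the IAO charge.

Which of the two bonds moves when? On the sequence: the blind forecast that C2-N8 would change before C6-C2 along the path holds: along the path C2-N8 changes before C6-C2. And does that make separate phases? On the shape of the path: the forecast that the path would run in two stages does not hold: the path runs in one stage.

Stop now in the middle of the stretch and look at the three-membered arrangement, the new bond to nitrogen beside the old bond to carbon. The calculation finds that 50% into the stretch of the path in which the bonds change, the electronic energy at B3LYP-D3(BJ)/def2-SVP in the gas phase stands at 39.1 kcal/mol above the minimum at the reactant end of the path; C2-N8 is 1.49 Å long (bond order 0.81), C6-C2 is 1.88 Å long (0.48). Where does the top of the climb lie? According to the calculation, the transition state comes at 51% of the stretch of the path in which the bonds change. On the character of that point: the blind forecast that the transition state would be late holds: judged by how far the bond changes have come, the transition state is late.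

How high is the top? For this shift the calculation gives a barrier of 39.2 kcal/mol in electronic energy above the minimum at the reactant end of the path at B3LYP-D3(BJ)/def2-SVP in the gas phase. A second functional on the same geometries gives a barrier of 46.6 kcal/mol in electronic energy above the minimum at the reactant end of the path at ωB97M-V/def2-TZVP//B3LYP-D3(BJ)/def2-SVP in the gas phase. On the height: the blind forecast of 55.0 kcal/mol for the barrier in electronic energy above the minimum at the reactant end of the path at B3LYP-D3(BJ)/def2-SVP in the gas phase came out 15.8 kcal/mol too high.

What remains is the far end of the stretch. Keep your eye on the same two bonds, and on the energy that the charge-separated structure is left with. The calculation finds that 100% into the stretch of the path in which the bonds change, the electronic energy at B3LYP-D3(BJ)/def2-SVP in the gas phase stands at 32.9 kcal/mol above the minimum at the reactant end of the path; C2-N8 is 1.47 Å long (bond order 0.90), C6-C2 is 2.29 Å long (0.10).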